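`CO[C:7](=[CH2:4])[O:9][CH2:8][C:6]#[C:5]c1cccc(Cl)c1`

Which quantity moves with the barrier when we change nothing but the group on C5? Let us put the 3-chlorophenyl member on the board and read it from the left: `CO[C:7](=[CH2:4])[O:9][CH2:8][C:6]#[C:5]c1cccc(Cl)c1>>CO[C:7]([CH2:4][C:5](c1cccc(Cl)c1)=[C:6]=[CH2:8])=[O:9]`.

We follow the labels round the chain. C4 is the methylene end of a double bond to C7. C7 carries a methoxy group and O9, O9 leads to C8, and C8 is joined to C6, one carbon of the triple bond, with C5 at its other end. In this one step the new bond C4-C5 forms and O9-C8 breaks. At the transition state the reacting atoms C4, C7, O9, C8, C6 and C5 form a ring of six atoms. On the product side, C7-O9 has become a double bond and C4-C7 a single bond, and C7 is now the carbon of a methyl ester. C5, C6 and C8 end as a chain with two cumulated double bonds.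

All eight members share this drawing, and only the group on C5 differs. That group stands directly on a reacting atom, the one that takes up the new bond. In the cyclopentyl member C5 bears a saturated ring, as we see in `[CH2:4]=[C:7](OC)[O:9][CH2:8][C:6]#[C:5]C1CCCC1`. The other seven bear a benzene ring, and we can sort those by the place of the ring substituent. In the 3-chlorophenyl, 3-(trifluoromethyl)phenyl, 3-cyanophenyl and 3-fluorophenyl members it stands meta to the link to C5. In the 4-cyanophenyl and 4-fluorophenyl members it stands para. In the 2-methoxyphenyl member, `C=C(OC)OCC#Cc1ccccc1OC`, it stands ortho, on the ring carbon next to that link.

How high is the climb, and does the place of the substituent sort the members? Before any energy goes on the board, we agree that what follows is electronic energy at ωB97M-V/def2-TZVP on geometries from B3LYP-D3(BJ)/def2-SVP in the gas phase, with each barrier counted from the reactant at its lowest located minimum, wherever nothing else is named. We set the members side by side in pairs, beginning with the two we have drawn on the aryl side: the barrier in electronic energy above the reactant at its lowest located minimum at ωB97M-V/def2-TZVP//B3LYP-D3(BJ)/def2-SVP in the gas phase for the 2-methoxyphenyl member, 26.7 kcal/mol, is higher than that for the 3-chlorophenyl member, 25.4 kcal/mol. Our second pair brings in the saturated ring, and here the barrier in electronic energy above the reactant at its lowest located minimum at ωB97M-V/def2-TZVP//B3LYP-D3(BJ)/def2-SVP in the gas phase for the 4-cyanophenyl member, 26.8 kcal/mol, and that for the cyclopentyl member, 26.3 kcal/mol, are about the same. For the third pair, the barrier in electronic energy above the reactant at its lowest located minimum at ωB97M-V/def2-TZVP//B3LYP-D3(BJ)/def2-SVP in the gas phase for the 3-(trifluoromethyl)phenyl member, 26.8 kcal/mol, is higher than that for the 4-fluorophenyl member, 25.6 kcal/mol. The last pair on the board has two meta groups, and in the calculation the barrier in electronic energy above the reactant at its lowest located minimum at ωB97M-V/def2-TZVP//B3LYP-D3(BJ)/def2-SVP in the gas phase for the 3-cyanophenyl member, 25.2 kcal/mol, is lower than that for the 3-fluorophenyl member, 27.0 kcal/mol. Across all eight we write down a range of 1.8 kcal/mol between the lowest and the highest value of the barrier in electronic energy above the reactant at its lowest located minimum at ωB97M-V/def2-TZVP//B3LYP-D3(BJ)/def2-SVP in the gas phase in the series.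

Now the reaction energies, member by member. The calculation gives a reaction energy of -39.9 kcal/mol in electronic energy between the reactant and the product, each at its lowest located minimum at ωB97M-V/def2-TZVP//B3LYP-D3(BJ)/def2-SVP in the gas phase for the 3-chlorophenyl member and a reaction energy of -38.0 kcal/mol in electronic energy between the reactant and the product, each at its lowest located minimum at ωB97M-V/def2-TZVP//B3LYP-D3(BJ)/def2-SVP in the gas phase for the 2-methoxyphenyl member. Beside those stand a reaction energy of -38.7 kcal/mol in electronic energy between the reactant and the product, each at its lowest located minimum at ωB97M-V/def2-TZVP//B3LYP-D3(BJ)/def2-SVP in the gas phase for the 4-cyanophenyl member and a reaction energy of -37.0 kcal/mol in electronic energy between the reactant and the product, each at its lowest located minimum at ωB97M-V/def2-TZVP//B3LYP-D3(BJ)/def2-SVP in the gas phase for the cyclopentyl member. Our third pair carries a reaction energy of -38.7 kcal/mol in electronic energy between the reactant and the product, each at its lowest located minimum at ωB97M-V/def2-TZVP//B3LYP-D3(BJ)/def2-SVP in the gas phase for the 3-(trifluoromethyl)phenyl member and a reaction energy of -39.7 kcal/mol in electronic energy between the reactant and the product, each at its lowest located minimum at ωB97M-V/def2-TZVP//B3LYP-D3(BJ)/def2-SVP in the gas phase for the 4-fluorophenyl member. The column closes with a reaction energy of -40.3 kcal/mol in electronic energy between the reactant and the product, each at its lowest located minimum at ωB97M-V/def2-TZVP//B3LYP-D3(BJ)/def2-SVP in the gas phase for the 3-cyanophenyl member and a reaction energy of -38.2 kcal/mol in electronic energy between the reactant and the product, each at its lowest located minimum at ωB97M-V/def2-TZVP//B3LYP-D3(BJ)/def2-SVP in the gas phase for the 3-fluorophenyl member. Does the reaction energy go along with the barrier here?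

Among the eight members, in every pair that differs in both, the lower barrier in electronic energy above the reactant at its lowest located minimum at ωB97M-V/def2-TZVP//B3LYP-D3(BJ)/def2-SVP in the gas phase goes with the lower reaction energy between the reactant and the product, each at its lowest located minimum; in two further pairs the barrier differs though the reaction energy does not.

Now the distances at the saddle point, starting with the bond that breaks. The optimised structures have O9-C8 at 1.76 Å at the transition state of the 3-chlorophenyl member, O9-C8 at 1.83 Å at the transition state of the 2-methoxyphenyl member and O9-C8 at 1.72 Å at the transition state of the 4-cyanophenyl member. Next on the board come O9-C8 at 1.74 Å at the transition state of the cyclopentyl member, O9-C8 at 1.68 Å at the transition state of the 3-(trifluoromethyl)phenyl member and O9-C8 at 1.80 Å at the transition state of the 4-fluorophenyl member. The remaining two show O9-C8 at 1.74 Å at the transition state of the 3-cyanophenyl member and O9-C8 at 1.76 Å at the transition state of the 3-fluorophenyl member. Does the O9-C8 distance at the transition state go with the barrier?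

Among the eight members, in six of the eight pairs that differ in both, the lower barrier in electronic energy above the reactant at its lowest located minimum at ωB97M-V/def2-TZVP//B3LYP-D3(BJ)/def2-SVP in the gas phase goes with the longer O9-C8 distance at the transition state, in the other two with the shorter; in five further pairs the barrier differs though that distance does not.

We turn to bond order, for the bond that forms and the bond that breaks. Throughout this last part, by bond order is meant the Wiberg bond order in the IAO basis, at B3LYP-D3(BJ)/def2-SVP. Where on the path does the saddle point stand? The transition state is early in all eight members. Which of the two bonds has come further, then, in the members that the calculation lets us call? We take the ortho case to begin with. C4-C5 stands at 24% of its change in bond order at the transition state of the 2-methoxyphenyl member, and O9-C8 stands at 46% of its change in bond order. At the transition state of the 2-methoxyphenyl member, C4-C5 is less advanced than O9-C8. The meta trifluoromethyl case comes next on the board. C4-C5 stands at 32% of its change in bond order at the transition state of the 3-(trifluoromethyl)phenyl member, and O9-C8 stands at 33% of its change in bond order. Read as a pair, at the transition state of the 3-(trifluoromethyl)phenyl member, O9-C8 and C4-C5 are about equally far along. We end with a para case. C4-C5 stands at 26% of its change in bond order at the transition state of the 4-fluorophenyl member, and O9-C8 stands at 44% of its change in bond order. For this one, at the transition state of the 4-fluorophenyl member, O9-C8 is further along than C4-C5.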